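`CC[C:5](C)=[N+:1]=[N-:3].C1COC([C:8]#[CH:4])O1`

Let us start with what sits on the reacting atoms. C5, the carbon of the diazo group, carries an ethyl and a methyl group and is joined to N1, and N3 is the end of that chain. In the other partner the triple bond runs between C8 and C4. C4 carries a hydrogen, and C8 carries a carbon that stands in a ring of five atoms, flanked by two oxygens. We draw the step as `CC[C:5](C)=[N+:1]=[N-:3].C1COC([C:8]#[CH:4])O1>>CC[C@:5]1(C)[N:1]=[N:3][CH:4]=[C:8]1C1OCCO1`.

The step drawn here, read from left to right, is a 1,3-dipolar cycloaddition of a diazo compound to an alkyne.

Reading the drawing, C5-C8 forms and N3-C4 forms, and these two new bonds close a ring of five atoms. C5-N1 drops to a single bond, C4-C8 drops from a triple to a double bond, and C5 ends up bearing the ethyl group, the methyl group, N1 and C8.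

What should all this cost? From the structures one would expect the two alkyl groups on C5 to speed the reaction electronically. The forecaster reasoned that the quaternary centre forming at C5 would offset part of that gain. The forecaster judged that no strong acceptor would activate the alkyne, so it expected a moderately slow cycloaddition. Two pi bonds traded for two sigma bonds should make the step strongly downhill. The forecaster thought the quaternary C5 would temper that somewhat.

Now we can put values on the board. What follows is electronic energy at ωB97M-V/def2-TZVP on geometries from B3LYP-D3(BJ)/def2-SVP in the gas phase, with each barrier counted from the complex of the two partners, wherever nothing else is named.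

The bare electronic energy gives a barrier that comes to 15.1 kcal/mol above the complex of the two partners, in electronic energy at ωB97M-V/def2-TZVP//B3LYP-D3(BJ)/def2-SVP in the gas phase. On the height of this climb, the blind forecast of 22.0 kcal/mol for the barrier in electronic energy above the complex of the two partners at ωB97M-V/def2-TZVP//B3LYP-D3(BJ)/def2-SVP in the gas phase was 6.9 kcal/mol too high.

But which barrier do we mean? Let us walk through the kinds of energy, one at a time. Zero-point energy comes next, with a barrier that comes to 15.2 kcal/mol above the complex of the two partners, in electronic energy with zero-point energy at ωB97M-V/def2-TZVP//B3LYP-D3(BJ)/def2-SVP in the gas phase.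

The enthalpy of activation is the difference in enthalpy between the transition state and its starting point, and it adds thermal energy to the zero-point energy. Enthalpy gives a barrier that comes to 14.2 kcal/mol above the complex of the two partners, in enthalpy at ωB97M-V/def2-TZVP//B3LYP-D3(BJ)/def2-SVP in the gas phase.

Free energy brings us to a barrier that comes to 17.7 kcal/mol above the complex of the two partners, in free energy (harmonic, 1 atm) at ωB97M-V/def2-TZVP//B3LYP-D3(BJ)/def2-SVP in the gas phase.

Next come the low modes, with a barrier that comes to 16.7 kcal/mol above the complex of the two partners, in free energy (low modes after Grimme, 1 atm) at ωB97M-V/def2-TZVP//B3LYP-D3(BJ)/def2-SVP in the gas phase.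

The other standard state gives a barrier that comes to 17.7 kcal/mol above the complex of the two partners, in free energy (harmonic, 1 M) at ωB97M-V/def2-TZVP//B3LYP-D3(BJ)/def2-SVP in the gas phase.

Now we keep the structures where they are and change the method instead. One set of structures, the saddle point and the minima on both sides as optimised at B3LYP-D3(BJ)/def2-SVP, gives a barrier in electronic energy above the complex of the two partners in the gas phase of 13.6 kcal/mol at B3LYP-D3(BJ)/def2-SVP, 15.8 kcal/mol at B3LYP/6-31G(d), 14.2 kcal/mol at M06-2X/6-31G(d), 16.3 kcal/mol at M06-2X/def2-TZVP and 15.1 kcal/mol at ωB97M-V/def2-TZVP.

Last on the board go two continuum solvents. At B3LYP-D3(BJ)/def2-SVP, in electronic energy, the SMD (solvation model based on density) continuum model of acetonitrile in place of the gas phase moves the barrier, counted from the complex of the two partners, by 0.5 kcal/mol: the two values count as about the same. At B3LYP-D3(BJ)/def2-SVP, in electronic energy, the SMD (solvation model based on density) continuum model of toluene in place of the gas phase moves the barrier, counted from the complex of the two partners, by 0.2 kcal/mol: the two values count as about the same.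

That leaves the far side of the saddle point, where the ring is closed.

We first write a reaction energy of -52.9 kcal/mol between the minima at the two ends of the path, in electronic energy at B3LYP-D3(BJ)/def2-SVP in the gas phase. The step comes to a reaction energy of -57.6 kcal/mol between the minima at the two ends of the path, in electronic energy at ωB97M-V/def2-TZVP//B3LYP-D3(BJ)/def2-SVP in the gas phase. The blind forecast of -50.0 kcal/mol for the reaction energy in electronic energy between the minima at the two ends of the path at ωB97M-V/def2-TZVP//B3LYP-D3(BJ)/def2-SVP in the gas phase was 7.6 kcal/mol too high.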